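`c1cnc2[c:2]([O-:3])c(cc(c2c1)[N+]([O-])=O)C(NCCCC)=O.[CH3:6][Br:1]`

The bonds at stake are O3-C6 and C6-Br1, in this reaction: `c1cnc2[c:2]([O-:3])c(cc(c2c1)[N+]([O-])=O)C(NCCCC)=O.[CH3:6][Br:1]>>c1cc2c(nc1)[c:2]([O:3][CH3:6])c(C(NCCCC)=O)cc2[N+]([O-])=O.[Br-:1]`. O3-C6 forms and C6-Br1 breaks. As drawn, the step is a substitution of halide by an aryloxide. In the substrate, O3 carries the negative charge and is bonded to the ring carbon C2. The same ring also bears a nitro group and a butyl amide group. In the bromomethane, the methyl carbon C6 is bonded to Br1. In the products, C6 is bonded to O3 and Br1 stands alone as bromide.

When someone quotes me a barrier for a step like this, I have two questions. What kind of energy is it, and where does the count begin? One saddle point can carry several correct figures, and I want to see them side by side.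

To put a figure on it, the measure is gas-phase electronic energy, from the separate molecules, except where stated. A neural network potential named OrbMol v2 supplied both energies and geometries. On that footing, this saddle point carries a barrier that comes to 14.2 kcal/mol above the isolated molecules, in electronic energy. The path was traced from a single starting conformer.

What becomes of that figure when the bare electronic energy gives way to free energy? In the treatment of low modes after Grimme, each vibration's entropy lies between that of a harmonic oscillator and that of a free rotor, the softer the vibration the closer to the rotor, while zero-point energy and enthalpy stay harmonic. With that treatment in place, on the scale of free energy (298 K, 1 atm, Grimme's treatment of low modes), the barrier from the separated molecules is 12.3 kcal/mol higher than in electronic energy. The step then shows a barrier that comes to 26.5 kcal/mol above the separate molecules, in free energy.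

Now the zero of the count. Two partners offer two references, apart or paired, so what does the pairing do to the figure? The calculation assigns the same saddle point a barrier that comes to 23.0 kcal/mol above the partners' complex, in electronic energy. Set side by side, counting from the two partners' complex instead of the isolated molecules puts 8.8 kcal/mol on the electronic barrier. The remaining figure for this saddle point is a barrier that comes to 24.8 kcal/mol above the two partners' complex, in free energy. The potential stands in for ωB97M-V with def2-TZVPD.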